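At the reactant end of the path every bond is still as drawn on the left of this reaction: `COC[NH+:9](COC)[BH3-:7].C[CH:1]=[O:2]>>COC[N:9](COC)[BH2:7].C[CH2:1][OH:2]`. The step drawn here, read from left to right, is a transfer of two hydrogens from an amine borane to a carbonyl group.

Take the left side one molecule at a time. The amine borane `[BH3-:7][NH+:9](COC)COC` has a nitrogen, N9, with four bonds: to two carbons, to H9 and to the boron B7. Each of those two carbons is the methylene of a methoxymethyl group, so N9 carries two identical methoxymethyl groups, with an ether oxygen one atom away from N9 in each. As drawn, N9 has a formal plus charge and B7 a formal minus charge. B7 carries three hydrogens. One of them is named H7; the other two stay on boron through the whole step. So this one molecule supplies both hydrogens that move: H9 from nitrogen and H7 from boron.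

The other partner is acetaldehyde, `C[CH:1]=[O:2]`. Its carbonyl carbon C1 bears a methyl group and one hydrogen, and it is double-bonded to O2. O2 has no other neighbour.

Now the bonds, with the labels in view. Two bonds form: H9-O2 and H7-C1. Two bonds break: H9-N9 and B7-H7. The hydrogen on nitrogen goes to oxygen and the hydrogen on boron goes to carbon, in the same step. C1-O2 drops to a single bond. C1 keeps its methyl group and its own hydrogen and receives H7, which makes it a methylene carbon between the methyl group and O2. O2 receives H9. The aldehyde has become ethanol, `CCO`.

On the boron side, N9 and B7 remain joined to each other in the product `[BH2:7][N:9](COC)COC`. N9 now has three bonds, to its two methylene carbons and to B7, and B7 has two hydrogens left. The formal charges of the left side are gone from this drawing. Both methoxymethyl groups come through the step as they went in.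

The atoms to watch along the path are H9, H7, N9, B7, C1 and O2. How far have the four forming and breaking bonds come when the path reaches its saddle point?

Counted from the complex of the two partners, the energies are electronic, at B3LYP-D3(BJ)/def2-SVP in the gas phase; how far a bond has come is measured by the share made of its change in Wiberg bond order from end to end of the path. The barrier comes to 10.6 kcal/mol, the reaction energy to -22.7 kcal/mol. At the saddle point H9-O2 measures 1.38 Å (bond order 0.29), H7-C1 measures 1.34 Å (bond order 0.47), H9-N9 measures 1.14 Å (bond order 0.59) and B7-H7 measures 1.39 Å (bond order 0.47). 40%: so far, on the mean, the four forming and breaking bonds have come at the saddle point; over 148 steps of the class, computed alike, the median is 38%, and the middle eight tenths run from 34% to 40%: this step lies at the upper edge of that span, within a point of its end. These steps split at their median reaction energy, -16.1 kcal/mol: the more downhill half has its saddle points at a median of 37%, the other half at 39%: in this class the bonds have come less far at the saddle points of the more downhill steps; this step is of the more downhill half. Its class beside two others computed alike, in the order of their median reaction energies; each gives that median and the median of how far the bonds have come at the saddle points: 258 steps of the kind a 1,3-dipolar cycloaddition of an azomethine ylide to an alkene: -43.0 kcal/mol, 27%; this step's own class, 148 steps: -16.1 kcal/mol, 38%; 128 steps of the kind a loss of carbon monoxide from a pyrrole-2,3-dione to an imidoylketene: +37.8 kcal/mol, 74%. A next step of this step's class has 4 points to allow for around the class's median: eight of ten or more of its steps keep within that; less far the more downhill that next step is. At the more reliable ωB97M-V/def2-TZVP the median reaction energy for the 1,3-dipolar cycloaddition of an azomethine ylide to an alkene would be about -52 kcal/mol in place of -43.0 kcal/mol. At ωB97M-V/def2-TZVP the median reaction energy for the loss of carbon monoxide from a pyrrole-2,3-dione to an imidoylketene would be about +29 kcal/mol in place of +37.8 kcal/mol.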